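The forecaster reasoned from the structures of one reaction alone, and it thought first of how the two reacting molecules would meet: `C[N+:9](=[CH2:8])[N-:2]C(=O)C(F)(F)F.CCOC(=O)[C:1]#[CH:3]>>CCOC(=O)[C:1]1=[CH:3][N:2](C(=O)C(F)(F)F)[N:9](C)[CH2:8]1`. As drawn, from left to right, this step is a 1,3-dipolar cycloaddition of an azomethine imine to an alkyne. Partner A is `[CH2:8]=[N+:9](C)[N-:2]C(=O)C(F)(F)F`, which bears N2, C8 and N9, and partner B is `[CH:3]#[C:1]C(=O)OCC`, which bears C1 and C3.

Partner A carries a methyl group on N9 and a trifluoroacetyl group on N2, and C8 is its methylene end. Partner B carries an ethyl ester on C1, and C3 is the terminal carbon of its triple bond. C8-C1 and N2-C3 form in the step as drawn. The triple bond C1-C3 is drawn double in the product, C8-N9 is drawn single there, and the product holds a five-membered ring.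

The forecaster reasoned that the trifluoroacetyl group would pull electron density out of N2 and, mistakenly, that it would push nucleophilic character toward C8, which is in fact the electrophilic end. It reasoned that the ester would leave the triple bond electron poor and would place the larger acceptor lobe on C3. The forecaster mistook C8 for the nucleophilic end, which in an azomethine imine is the terminal nitrogen N2; in its view C8 would then meet the less accepting carbon C1, and that supposed mismatch should make the pairing imperfect. On that premise the forecaster expected C8 to be the more reactive end, so C8-C1 should be the shorter of the two forming bonds at the transition state. N2 was thought to be deactivated, and N2-C3 should stay the longer one. Both distances should remain above covalent values. The forecaster pictured a central transition state between the separated molecules and the ring. For the barrier, the forecaster argued that bringing two molecules together would add a free-energy cost to the electronic barrier. It argued that the supposedly mismatched regiochemistry would raise that barrier further.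

The optimised saddle point has a single imaginary frequency of 309i cm-1, and the path runs in one stage. One forming bond stands at a C8-C1 distance of 2.30 Å at the transition state. The forecast of 2.22 Å for C8-C1 is 0.08 Å shorter than the calculated value and counts as a hit. The other ring closure shows an N2-C3 distance of 2.17 Å. The forecast of 2.48 Å for N2-C3 is 0.31 Å longer than the calculated value. The guess that C8-C1 would be the shorter forming bond does not hold. The finished ring has a C8-C1 distance of 1.51 Å at the product end of the path and an N2-C3 distance of 1.39 Å. The motion across the saddle point can be split between the two bonds. C8-C1 makes up 71% of the stretching of the two forming bonds in the imaginary mode, and N2-C3 makes up 29% of the stretching of the two forming bonds in the imaginary mode.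

How far the bonds have come is the next question. The charges are IAO charges and the bond orders are of Wiberg's kind, in the IAO basis, at B3LYP-D3(BJ)/def2-SVP. The saddle point carries a C8-C1 bond order of 0.25 at the transition state and an N2-C3 bond order of 0.30. The two drawn multiple bonds show a C8-N9 bond order of 1.48 and a C1-C3 bond order of 2.48. C8-C1 stands at 25% of its change in bond order, and N2-C3 stands at 26% of its change in bond order. The step has a synchronicity of 0.98 at the transition state, and N2-C3 and C8-C1 are about equally far along at the transition state. The two forming bonds have made 25% of their change in bond order on average at the transition state. The blind forecast that the transition state would be central does not hold: the saddle point is early.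

The atoms at the ends of the forming bonds can be followed by their charges. The reactant end of the path has N2 with a charge of -0.39 e at the reactant end of the path, and the saddle point has N2 with a charge of -0.28 e at the transition state. The methylene end appears as C8 with a charge of -0.14 e at the reactant end of the path, and the saddle point has C8 with a charge of -0.12 e at the transition state.

The orbital levels of the two molecules come next. The calculation places the HOMO of partner A at -6.8 eV at B3LYP-D3(BJ)/def2-SVP and the LUMO of partner A at -2.4 eV at B3LYP-D3(BJ)/def2-SVP. Partner B has the HOMO of partner B at -7.8 eV at B3LYP-D3(BJ)/def2-SVP and the LUMO of partner B at -1.4 eV at B3LYP-D3(BJ)/def2-SVP. The gap from the HOMO of partner A to the LUMO of partner B at B3LYP-D3(BJ)/def2-SVP, 5.4 eV, and the gap from the HOMO of partner B to the LUMO of partner A at B3LYP-D3(BJ)/def2-SVP, 5.4 eV, are about the same.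

The energy of the step is the last question. Energies are given in free energy (low modes after Grimme, 1 M) at ωB97M-V/def2-TZVP//B3LYP-D3(BJ)/def2-SVP in the gas phase and a barrier is counted from the separated molecules, unless something else is named. The whole step comes out with a reaction energy of -48.9 kcal/mol in free energy (low modes after Grimme, 1 M) between the separate, relaxed molecules of the two sides at ωB97M-V/def2-TZVP//B3LYP-D3(BJ)/def2-SVP in the gas phase. The climb to the saddle point has its own parts. The electronic distortion energy of partner A at B3LYP-D3(BJ)/def2-SVP in the gas phase, 11.8 kcal/mol, is larger than that of partner B, 7.1 kcal/mol. The two partners then meet with an electronic interaction energy of -16.7 kcal/mol between the two distorted partners at the transition state at B3LYP-D3(BJ)/def2-SVP in the gas phase. The 11.8 kcal/mol of electronic energy to distort partner A, the 7.1 kcal/mol of electronic energy to distort partner B and the electronic interaction energy of -16.7 kcal/mol between them add up to the barrier of 2.2 kcal/mol in electronic energy above the separated molecules at B3LYP-D3(BJ)/def2-SVP in the gas phase. In free energy, the calculation arrives at a barrier that comes to 20.6 kcal/mol in free energy (low modes after Grimme, 1 M) above the separated molecules at ωB97M-V/def2-TZVP//B3LYP-D3(BJ)/def2-SVP in the gas phase. The blind forecast of 25.0 kcal/mol for the barrier in free energy (low modes after Grimme, 1 M) above the separated molecules at ωB97M-V/def2-TZVP//B3LYP-D3(BJ)/def2-SVP in the gas phase lies 4.4 kcal/mol over the calculated value.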